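I read the drawing before anything else. The reactant is `CC(=O)[C:9](=O)[C:4](=[O:2])[NH:6]N`. Three carbonyl carbons stand in a row. At one end is an acetyl group, whose carbonyl carbon is bonded to C9. C9 is a ketone carbon and is bonded to C4. C4 carries O2 and the nitrogen N6. N6 bears one hydrogen and a terminal amino group.

Now the products: `[O+:2]#[C-:4]` and `CC(=O)[C:9](=O)[NH:6]N`. C4 and O2 are gone from the chain, and N6 is bonded to C9. I list the changes. N6-C9 forms. C4-C9 breaks. N6-C4 breaks. The three atoms N6, C4 and C9 make a ring of three at the saddle point. I commit to that picture.

What would one expect from the structures alone? The forecaster reasoned that C9 should attract the lone pair of N6, since a second carbonyl group flanks it. It thought that the amino group on N6 should make the nitrogen a willing migrating group. The forecaster argued that the bond from N6 to C4 would be costly to break, since it has some double-bond character. It reasoned that breaking it along with a carbon-carbon bond in a three-centre geometry would add to the cost. The forecaster held that the carbon monoxide would lend the saddle point little of its stability, so it expected a high barrier. For the geometry, the forecaster pictured the nitrogen loosened from C4 and still distant from C9. It expected the new bond to be the longer of the two at the saddle point. Counted in bond order, it guessed that the breaking nitrogen-carbon bond would be further along than the forming one.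

Now the three-membered ring itself. The calculation gives 1.63 Å for N6-C9 and 1.60 Å for C4-C9 and 1.80 Å for N6-C4 at the transition state. The guess that the new bond would be the longer of the two nitrogen-carbon bonds did not hold. For the new bond, the forecast of 1.82 Å for N6-C9 came out 0.19 Å too long. For the old amide bond, the forecast of 1.72 Å for N6-C4 came out 0.08 Å too short, which counts as a hit.

How far has each bond come? I need a yardstick: the bond orders are of Wiberg's kind, in the IAO basis and the charges are IAO charges, at B3LYP-D3(BJ)/def2-SVP on the data set's geometries. On the two nitrogen bonds, N6-C9 has made 53% of its change in bond order at the transition state, and N6-C4 has made 59% of its change in bond order. On the comparison of these two: the blind forecast that N6-C4 would be further along than N6-C9 at the transition state has the numbers leaning in its favour: they put N6-C4 ahead, though not by enough on every measure for a firm call. The carbon-carbon bond is next, where C4-C9 has made 14% of its change in bond order at the transition state. At the transition state, C4-C9 is less advanced than N6-C4. The bond orders at C4 say the same, because the bond order of N6-C4 at the transition state, 0.52, is smaller than that of C4-C9, 0.75. What of the bond inside the leaving fragment? The calculation finds C4-O2 with a bond order of 2.15 at the transition state. Where does the saddle point stand between the two sides? By the calculation, the three forming and breaking bonds have made 42% of their change in bond order on average, and this is a central transition state.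

Only now the energies. A word on the convention: what follows is electronic energy at B3LYP-D3/TZVP in the gas phase wherever nothing else is named, with each barrier counted from the reactant as the data set optimised it on its own. The energies are the RGD1 data set's own, at B3LYP-D3/TZVP; the set assigned the saddle point to this reaction with a trained classifier and reports no path followed from it at a DFT level; bond orders and charges are ours, at B3LYP-D3(BJ)/def2-SVP on the data set's geometries. The calculation gives a 54.6 kcal/mol barrier in electronic energy at B3LYP-D3/TZVP in the gas phase (above the reactant as the data set optimised it on its own). On that height, the blind forecast of 47.0 kcal/mol for the barrier in electronic energy at B3LYP-D3/TZVP in the gas phase (above the reactant as the data set optimised it on its own) came out 7.6 kcal/mol too low. How do the two sides compare? The calculation gives a reaction energy of -1.7 kcal/mol in electronic energy at B3LYP-D3/TZVP in the gas phase (between the molecules of the two sides, each as the data set optimised it on its own). For the way back, with carbon monoxide inserted again, the calculation gives a reverse barrier of 56.3 kcal/mol in electronic energy at B3LYP-D3/TZVP in the gas phase (above the separate products, each as the data set optimised it on its own).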